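What sits on and beside the reacting atoms can be read from the reaction as drawn: `COC(=O)[c:3]1c(=O)o[cH:7][cH:4][cH:1]1.C[C:5](Cl)=[CH2:8]>>COC(=O)[C@:3]12C(=O)O[C@H:7]([CH:4]=[CH:1]1)[CH2:8][C@:5]2(C)Cl`. As drawn, from left to right, this step is a Diels-Alder reaction of a 2-pyrone with an alkene.

What does each reacting atom of the pyrone `COC(=O)[c:3]1[cH:1][cH:4][cH:7]oc1=O` bear? C3 bears the methyl ester group, and its ring neighbours are the lactone carbonyl carbon and C1. So C3 has no hydrogen and stands between two carbonyl groups, one in the ring and one outside it. C7, at the other end of the four-carbon stretch C3, C1, C4, C7, bears one hydrogen and is bonded to the ring oxygen. C1 and C4, between these two ends, each bear one hydrogen and no other group.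

What does each reacting atom of the alkene `[CH2:8]=[C:5](C)Cl` bear? C5 bears a chlorine atom and a methyl group. C8 is a methylene end with two hydrogens.

Which atoms join? Two bonds form, C3-C5 and C7-C8. The alkene carbon with chlorine and methyl meets the ring carbon with the ester group, and the methylene end meets the ring carbon beside oxygen. As drawn, no bond breaks, and every atom of both molecules stands in the product.

What becomes of the double bonds? The pyrone is drawn with double bonds at C3-C1 and C4-C7, and with C1-C4 single between them. C3-C1 drops to a single bond, C4-C7 drops to a single bond, and C1-C4 rises to a double bond. In the alkene, C5-C8 drops to a single bond.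

What does the product `COC(=O)[C@:3]12[CH:1]=[CH:4][C@H:7]([CH2:8][C@:5]1(C)Cl)OC2=O` look like? C3 and C7 are now joined by three bridges: C1-C4, with its double bond; the lactone carbonyl carbon and ring oxygen; and C5-C8. C3 has four carbon neighbours: the ester carbon, the lactone carbonyl carbon, C1 and C5. C7 has the ring oxygen, C4, C8 and its hydrogen. C5 still bears chlorine and methyl, and it stands directly beside C3. C8 is now a methylene group between C5 and C7.

Where between these two structures does the saddle point lie, and where does that place this step among its like?

How far a bond has come means the share that it has made of its change in Wiberg bond order between the path's two ends; energies are electronic, at B3LYP-D3(BJ)/def2-SVP, in the gas phase, counted from the complex of the two partners. 24.7 kcal/mol is the barrier, -12.9 kcal/mol the reaction energy. The saddle point has C3-C5 at 2.64 Å (bond order 0.22) and C7-C8 at 1.93 Å (bond order 0.53). The 181 steps of its class, computed alike, have a median of 40% for how far the two forming bonds have come at the saddle point, and eight of ten lie between 37% and 43%; here it is 39% on the mean: this step lies inside that span. Halved at the median of their reaction energies, -14.4 kcal/mol, these steps show a median of 40% at the saddle points of the more downhill half and of 41% in the other half: within a point of each other: in this class the two halves do not part; this step is of the less downhill half. Three classes computed alike, in the order of their median reaction energies, each with that median and with the median of how far the bonds have come at its saddle points: a 1,3-dipolar cycloaddition of a nitrile imine to an imine, 42 steps: -52.4 kcal/mol, 21%; this step's class, 181 steps: -14.4 kcal/mol, 40%; a 1,5-electrocyclisation of a vinyldiazo compound to a 3H-pyrazole, 81 steps: -4.2 kcal/mol, 41%. On a next step of this step's class allow for 3 points to either side of the class's median: eight of ten or more of its steps lie within that. This step's reaction energy is better taken from ωB97M-V/def2-TZVP, which on the same geometries gives -20.4 kcal/mol. At ωB97M-V/def2-TZVP the median reaction energy for this step's class would be about -21 kcal/mol in place of -14.4 kcal/mol. At ωB97M-V/def2-TZVP the median reaction energy for the 1,5-electrocyclisation of a vinyldiazo compound to a 3H-pyrazole would be about -11 kcal/mol in place of -4.2 kcal/mol.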